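`Nc1n[o:5][cH:10][cH:13]1` and `O=[C:2](O)[CH2:6][O:1][NH2:8]` are the starting structures of the first reaction and the second reaction, and I want to read them the way I read any substrate: what is on the molecule, and what has to move.

The first reaction starts from an isoxazole that bears an amino group. The ring is five-membered, with oxygen and nitrogen side by side in it and three carbons making up the remainder. The amino group sits on the carbon next to the ring nitrogen. O5 is the ring oxygen, C10 is the carbon bonded to it, and C13 is the carbon between C10 and the amino-bearing carbon. C10 and C13 carry one hydrogen each, and H13 is the one on C13.

The whole change is `Nc1n[o:5][cH:10][cH:13]1>>NC1=[C+:13][CH2:10][O:5][N-]1`. H13 moves from C13 to the neighbouring C10: C13-H13 breaks and C10-H13 forms. Nothing leaves the molecule and the ring stays closed. In the product C10 is a methylene carbon with two hydrogens, still bonded to O5 and to C13. C13 now carries no hydrogen. It is drawn with a positive charge and a double bond to the amino-bearing carbon, and the ring nitrogen is drawn with a negative charge. What comes out is an isomer of the starting material, written with separated charges that were absent at the start. At the transition state three of the four named atoms form a ring, and a bond that changes lies outside it.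

The second reaction starts from an open chain. C2 is the carbon of a carboxylic acid group, C6 is the methylene carbon next to it, O1 is the oxygen on the other side of C6, and N8 is the nitrogen at the end of the chain, bonded to O1 and carrying two hydrogens, one of them H8. The change is `O=[C:2](O)[CH2:6][O:1][NH2:8]>>[H]/[N:8]=[O+:1]/[CH2-:6].O=[CH:2]O`. C6-C2 breaks, N8-H8 breaks and C2-H8 forms. The acid carbon C2 gives up its methylene neighbour and takes H8 in its place. That fragment is formic acid, `O=CO`. The other fragment is `[H]/[N:8]=[O+:1]/[CH2-:6]`, a chain of three heavy atoms. In it N8 keeps one hydrogen and is drawn double-bonded to O1, O1 is drawn with a positive charge, and the methylene carbon C6 is drawn with a negative charge.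

Read side by side, the two drawings share a few features. Each starting material holds a nitrogen-oxygen bond and an amino nitrogen. In each a hydrogen ends up on a carbon that did not bear it at the start. Each gives a product drawn with one positive and one negative formal charge, where the starting material had none. They also part ways in many respects. One substrate is a ring, the other a chain with an acid group. In the ring the hydrogen passes from carbon to the adjacent carbon, and no bond between heavy atoms is drawn as cut. In the chain the hydrogen comes off nitrogen and lands on a carbon three atoms further along, and a carbon-carbon bond is cut. On the count of molecules, the second reaction turns one molecule into two, the first reaction one into one; in both a hydrogen is among the atoms whose bonds form or break.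

How high is each barrier, and what does each kind of energy do to it?

Each barrier is counted from the minimum at the reactant end of the path; all stand at ωB97M-V/def2-TZVP on geometries from B3LYP-D3(BJ)/def2-SVP in the gas phase. Zero-point and thermal terms come from the frequencies at B3LYP-D3(BJ)/def2-SVP, at 298.15 K. For the first reaction, in kcal/mol: 74.8 in electronic energy, 71.7 with zero-point energy, 71.7 as an enthalpy, 71.7 as a free energy (harmonic, 1 atm), 71.7 as a free energy (low modes after Grimme, 1 M). From electronic energy to free energy, the second reaction's barrier in kcal/mol reads 78.3, 73.9 (zero-point energy added), 73.7 (enthalpy), 74.2 (free energy, harmonic, 1 atm), 74.0 (free energy, low modes after Grimme, 1 M).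

Taking the corrections in turn, adding zero-point energy moves the second reaction's barrier by -4.4 kcal/mol and the first reaction's by -3.1 kcal/mol: the second reaction's step is the lower by 1.3 kcal/mol. For the move on from the enthalpy, from enthalpy to free energy (harmonic, 1 atm) the first reaction's barrier shifts by 0.0 kcal/mol and the second's by +0.5 kcal/mol: the two steps are about the same.

Where do these two zero-point steps sit among other computed reactions of their own sort? Among the 5,363 computed reactions in which one molecule stays one the zero-point step has a median of -2.2 kcal/mol and its first and last tenth at -3.9 kcal/mol and -0.9 kcal/mol: the first reaction's, -3.1 kcal/mol, lies between these two tenths. The second reaction's zero-point step, -4.4 kcal/mol, lies between the first and the last tenth of the 1,588 computed reactions in which one molecule ends as more: median -4.2 kcal/mol, first and last tenth -6.1 kcal/mol and -2.3 kcal/mol.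

What happens on changing the standard state? Moving the standard state from 1 atm to 1 M leaves both free-energy barriers as they are: in each reaction one species goes in and one saddle point comes out.

Which of the two barriers stands above the other at the start and at the end of the series? The calculation finds that the second reaction's barrier is the higher in both: by 3.5 kcal/mol in electronic energy and by 2.3 kcal/mol in free energy (low modes after Grimme, 1 M), a gap narrower by 1.2 kcal/mol.

How common is this ordering of the zero-point steps among such pairs? As in 73 of 100 pairs of this kind, the reaction whose molecule ends as more has the lower zero-point step.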